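`COB(OC)[C:4]1=[CH:6][C@H:9]2[O:7][C:8](=O)[C@:2]1(C(F)(F)F)[CH:11]=[CH:1]2>>O=[C:8]=[O:7].COB(OC)[c:4]1[c:2](C(F)(F)F)[cH:11][cH:1][cH:9][cH:6]1`

`COB(OC)[C:4]1=[CH:6][C@H:9]2[O:7][C:8](=O)[C@:2]1(Cl)[CH:11]=[CH:1]2>>O=[C:8]=[O:7].COB(OC)[c:4]1[c:2](Cl)[cH:11][cH:1][cH:9][cH:6]1`

Each of the two reactions drawn here, read from left to right, is a retro-Diels-Alder loss of carbon dioxide from the bicyclic adduct of a 2-pyrone and an alkyne.

Both reactions share one skeleton, a bicycle whose bridgehead atoms are C2 and C9. Three bridges of two atoms each link them: C4 and C6, joined by a double bond; C11 and C1, joined by a second double bond; and the lactone unit of carbonyl carbon C8 and ring oxygen O7. C4 carries a dimethoxyboryl group, and C6, C9, C1 and C11 each carry one hydrogen. Two bonds break in each reaction, C2-C8 and C9-O7, and no bond forms between atoms that are apart in the reactant. These two bonds tie the lactone bridge to the bridgeheads, so that bridge leaves as a unit: C8, O7 and the carbonyl oxygen make up carbon dioxide. The six carbons C2, C4, C6, C9, C1 and C11 already stand in a ring, and in the second product this ring is a benzene ring, with the dimethoxyboryl group still on C4. The one group that differs is the substituent on C2: a trifluoromethyl group, bound through its carbon, in the trifluoromethyl member, and a chlorine atom in the chloro member. C2 is one end of the breaking bond C2-C8, so the changed group sits directly on a reacting atom. In the benzene ring it stands on the carbon next to C4.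

No structure is optimised anew for either level: the geometries are those of B3LYP-D3(BJ)/def2-SVP; every barrier below is an electronic energy in the gas phase; the two barriers have the same kind of zero: the reactant at its lowest located minimum; a gap is called only where it is larger than 1.0 kcal/mol.

For the trifluoromethyl member the barrier at B3LYP-D3(BJ)/def2-SVP is 13.7 kcal/mol, for the chloro member it is 15.5 kcal/mol, a gap of 1.8 kcal/mol with the trifluoromethyl member as the lower.

At B3LYP-D3(BJ)/def2-TZVP one finds a barrier of 12.4 kcal/mol for the trifluoromethyl member and of 13.7 kcal/mol for the chloro member; between the two lies a gap of 1.3 kcal/mol, the trifluoromethyl member being the lower.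

Going from B3LYP-D3(BJ)/def2-SVP to B3LYP-D3(BJ)/def2-TZVP, the barrier of the trifluoromethyl member moves by -1.3 kcal/mol, that of the chloro member by -1.8 kcal/mol; the gap, the chloro member's barrier less the trifluoromethyl member's, goes from +1.8 kcal/mol to +1.3 kcal/mol: a move of 0.5 kcal/mol.

Taking the counted pairs of the class together, 329 pairs of 247 reactions, barriers move by 1.6 kcal/mol in the median, gaps by 0.2 kcal/mol, each taken without its sign; in eight of ten pairs the gap moves by 0.3 kcal/mol at most; the order that is called at B3LYP-D3(BJ)/def2-SVP, in 129 pairs, stands at B3LYP-D3(BJ)/def2-TZVP in 111, is turned round in none and is too close to call in 18; this pair is one of those counted.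

For a further pair of this class, take the gap at B3LYP-D3(BJ)/def2-SVP as the estimate of the gap at B3LYP-D3(BJ)/def2-TZVP, usually to within 0.3 kcal/mol; a single barrier is another matter: its median move, 1.6 kcal/mol, is at least twice the gap's, 0.2 kcal/mol; how true either level is lies outside these numbers.

For this pair the gap's move is 0.5 kcal/mol: beyond the 0.3 kcal/mol that covers eight cases of ten; the order of the two holds, with the trifluoromethyl member the lower at B3LYP-D3(BJ)/def2-SVP as at B3LYP-D3(BJ)/def2-TZVP.

How often such an estimate holds was counted on some computed cases of the class; for further cases it may hold less often.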